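`C/[N+:9]([O-:7])=[CH:4]/C1CC1.C1[CH:6]=[CH:3]1>>C[N:9]1[O:7][C@H:3]2C[C@H:6]2[C@H:4]1C1CC1`

`C/[N+:9]([O-:7])=[CH:4]/C#N.C1[CH:6]=[CH:3]1>>C[N:9]1[O:7][C@H:3]2C[C@H:6]2[C@H:4]1C#N`

The two reactions drawn here belong to one class: read from left to right, each is a 1,3-dipolar cycloaddition of a nitrone to an alkene.

One group is the whole change between the two drawings: the cyclopropyl member has a cyclopropyl group on C4, and the cyano member has a cyano group on that atom. C4 is itself a reacting atom, and it takes on a new bond in both reactions. The rest of the nitrone is common to both members. C4 is double-bonded to N9, N9 carries a methyl group and a formal positive charge, and O7 is bonded to N9 and carries a formal negative charge. The alkene in both members is cyclopropene: a three-membered ring of C3, C6 and a methylene carbon, with the double bond between C3 and C6. Two bonds form, C4-C6 and O7-C3, and no bond breaks outright. C4-N9 drops to a single bond, and so does C6-C3. Each product has a new five-membered ring of N9, O7, C3, C6 and C4, with both formal charges gone. That ring shares C3 and C6 with the three-membered ring, N9 keeps its methyl group, and C4 keeps the group of its member.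

Which barrier is the lower is said only for gaps over 1.0 kcal/mol; either member's barrier starts from the separated molecules; both kinds of energy are asked on one set of geometries, optimised at B3LYP-D3(BJ)/def2-SVP, with the harmonic frequencies from there; the level B3LYP-D3(BJ)/def2-SVP and the gas phase hold for every barrier here; for the free energies every molecule counts as an ideal gas at 1 atm and 298.15 K; at the saddle point the two molecules move as one: of two molecules' translation and rotation only one molecule's is left, and the free energy counts that loss where the electronic energy does not.

The cyclopropyl member comes to a barrier of 3.4 kcal/mol in electronic energy, the cyano member to one of 3.0 kcal/mol; the gap, 0.4 kcal/mol, is too close to call.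

The barriers in free energy are 17.5 kcal/mol for the cyclopropyl member and 16.4 kcal/mol for the cyano member; the gap is 1.1 kcal/mol, and the lower barrier is the cyano member's.

From electronic energy to free energy the cyclopropyl member's barrier moves by +14.1 kcal/mol and the cyano member's by +13.4 kcal/mol; with its sign, as the cyano member's barrier less the cyclopropyl member's, the gap reads -0.4 kcal/mol and then -1.1 kcal/mol: a move of 0.7 kcal/mol.

For the 161 pairs counted in this class, which 208 reactions make up, a barrier's move has a median size of 14.5 kcal/mol, a gap's move one of 0.5 kcal/mol, and eight of ten gaps move by no more than 0.8 kcal/mol; of the 97 pairs whose gap is called in electronic energy, the order is kept in free energy by 80, turned round by none and too close to call for 17; the count holds this pair too.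

When a further pair of the class is taken up, what the gap is in electronic energy serves as the estimate in free energy, and 0.8 kcal/mol is what eight of ten keep within; a single barrier is another matter: its median move, 14.5 kcal/mol, is at least twice the gap's, 0.5 kcal/mol; none of these numbers says how accurate the harmonic treatment is.

With 0.7 kcal/mol, the move of this pair's gap lies within the 0.8 kcal/mol that eight of ten keep; too close to call in electronic energy, the pair's order is called in free energy: the cyano member has the lower barrier.

How often such an estimate holds was counted on some computed cases of the class; for further cases it may hold less often.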